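Which bonds have to be made and broken in `C=C(C)[C@H:6]1C[CH:5]=[CH:4][CH:1]=[CH:7]1>>C=C(C)[C:6]1=[CH:7][CH:1]=[CH:4][CH2:5]C1`?

The bond to be made is H6-C5 and the bond to be broken is H6-C6. As drawn, from left to right, this step is a [1,5]-sigmatropic hydrogen shift.

Start with the reactant. It is a six-membered carbon ring with two double bonds, C4-C5 and C7-C1, joined through the single bond C1-C4, and these four carbons are the diene of the ring. C6 is the one stereocentre as drawn. It bears H6, an isopropenyl group, its ring neighbour C7 and an unlabelled ring methylene. That methylene links C6 directly to C5, and it carries no change of its own. C7, C1, C4 and C5 each bear one hydrogen.

Now count along the chain from C6: C6, C7, C1, C4 and C5 make five carbons. H6 is bonded at one end of that chain, and its new bond lies at the other end.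

The four bonds between those five carbons all change in the same step. C6-C7 rises to a double bond and C1-C4 rises to a double bond, while C7-C1 drops to a single bond and C4-C5 drops to a single bond. The isopropenyl group stands on neither list of changes: its carbon bearing the methyl group, its double bond and its bond to C6 are the same on both sides of the arrow.

What is new in the product, `C=C(C)[C:6]1=[CH:7][CH:1]=[CH:4][CH2:5]C1`, is a diene over C6, C7, C1 and C4, with the isopropenyl double bond attached at its C6 end and conjugated with it. C5 is now a methylene holding the former H6, and C6 bears no hydrogen and is no stereocentre.

Both barriers count from the reactant at its lowest located minimum, at B3LYP-D3(BJ)/def2-SVP, with geometries and harmonic frequencies of that level, as an ideal gas at 298.15 K and 1 atm; in this class one molecule passes through the saddle point.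

The Gibbs free energy of activation is the electronic barrier plus the changes in zero-point energy and thermal enthalpy, plus the entropy term, which is minus the temperature times the change in entropy.

A correction of -3.7 kcal/mol leads from 39.9 kcal/mol in electronic energy to 36.2 kcal/mol in free energy.

Over 610 counted reactions of the class: a median of -1.9 kcal/mol, -2.9 kcal/mol to -1.1 kcal/mol for four in five; here it lies under that range.

Among these reactions a correction of -1.9 kcal/mol brought the electronic barrier to the one in free energy, within a margin of 1.0 kcal/mol, in at least four cases in five.

Here: 38.0 kcal/mol with the median correction, 36.2 kcal/mol by the calculation: 1.8 kcal/mol apart, outside the margin.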